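As drawn, the reaction is `O=[C:2]([CH:4]=[N+:1]=[N-:6])[CH2:8]Cc1cc(F)cc(F)c1>>[N:6]#[N:1].O=[C:2]=[CH:4][CH2:8]Cc1cc(F)cc(F)c1`. The reacting atoms lie in one short stretch of a single chain. C2 is a carbonyl carbon, double-bonded to an unlabelled oxygen, and its two carbon neighbours are C4 and C8. C4 bears one hydrogen and is double-bonded to N1, the inner nitrogen of a diazo group. N1 carries the formal positive charge and the terminal nitrogen, N6, carries the formal negative charge. C8 is a methylene carbon. Its other carbon neighbour is a second methylene carbon, unlabelled, which is attached to a six-membered benzene ring with two fluorine atoms on it, each fluorine-bearing ring carbon separated by one ring carbon from the carbon that holds the chain.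

The step drawn here, read from left to right, is a Wolff rearrangement.

One molecule stands on the left of the arrow and two on the right. The drawing gives the changes between them and leaves their sequence open. Two bonds break and one forms, and two further bonds change their order. C4-N1 breaks, and N1 and N6 make up the dinitrogen molecule `[N:6]#[N:1]`, in which N1-N6 rises to a triple bond. C8-C2 breaks, and a new bond, C8-C4, forms; the methylene carbon C8 keeps its two hydrogens and its link through the second methylene carbon to the fluorinated ring. C2-C4 rises to a double bond. The organic product, `O=[C:2]=[CH:4][CH2:8]Cc1cc(F)cc(F)c1`, is a ketene: C2 now bears the oxygen and C4, each by a double bond, and C4 bears its hydrogen and C8.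

Counted from the reactant at its lowest located minimum; in this class one molecule passes through the saddle point; all at B3LYP-D3(BJ)/def2-SVP, geometries and harmonic frequencies too, as an ideal gas at 298.15 K and 1 atm. Added here are the changes in zero-point energy and thermal enthalpy and the entropy term, which is minus the temperature times the change in entropy. 43.6 kcal/mol in electronic energy, 38.8 kcal/mol in free energy: a correction of -4.8 kcal/mol. By itself the entropy term is -1.8 kcal/mol: on one molecule's way to the saddle point, translation and nearly all rotation stay as they were. In the 104 reactions counted for this class the median correction is -4.9 kcal/mol, four in five from -5.6 kcal/mol to -3.6 kcal/mol; here it lies inside that range. Among these reactions a correction of -4.9 kcal/mol brought the electronic barrier to the one in free energy, within a margin of 1.3 kcal/mol, in at least four cases in five. 43.6 kcal/mol less 4.9 kcal/mol leaves 38.7 kcal/mol; computed: 38.8 kcal/mol; the gap, 0.1 kcal/mol, lies inside the margin. B3LYP-D3(BJ)/def2-SVP puts this step's electronic barrier too high: on the same geometries ωB97M-V/def2-TZVP gives 33.2 kcal/mol.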